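`Br[C:9]#[N+:5][O-:8].O=C(C1CC1)[CH:2]=[CH2:3]`

Bromine sits on the carbon C9 of the dipole `Br[C:9]#[N+:5][O-:8]`, where C9 is joined to N5 and N5 carries O8. In the cyclopropyl partner `O=C(C1CC1)[CH:2]=[CH2:3]`, the alkene has a methylene end, C3, and an inner carbon, C2, and C2 bears the ketone carbonyl. The reaction of this member, `Br[C:9]#[N+:5][O-:8].O=C(C1CC1)[CH:2]=[CH2:3]>>O=C(C1CC1)[C@H:2]1[C:9](Br)=[N:5][O:8][CH2:3]1`, stands for all five. Two bonds form, C9-C2 and O8-C3, while C2-C3 drops to a single bond. C9-N5 is drawn triple in the dipole and double in the product. Read around the new ring, the atoms run C9, N5, O8, C3, C2, and the bromine stays on C9 and the acyl group on C2. At the transition state the reacting atoms form a ring of five atoms in every member.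

The dipole is the same throughout. The members differ in one group alone, and that group touches no reacting atom: it is bonded to the carbonyl carbon, and the carbonyl carbon is bonded to C2. As drawn, the five partners fall into two sets. In three of them the group is attached through a saturated carbon. That carbon lies in a three-membered ring in `[CH2:3]=[CH:2]C(=O)C1CC1`, bears two methyl groups and a hydrogen in `[CH2:3]=[CH:2]C(=O)C(C)C`, and bears three methyl groups in `[CH2:3]=[CH:2]C(=O)C(C)(C)C`. In the other two the group is attached through a doubly bonded carbon. This is the ring carbon next to oxygen in the five-membered ring of `[CH2:3]=[CH:2]C(=O)c1ccco1`, and the inner carbon of a second alkene in `C=CC(=O)[CH:2]=[CH2:3]`. The vinyl partner therefore carries two alkene units on one carbonyl, and C2 and C3 mark the one that reacts.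

From these structures one would expect the barrier to depend mainly on how low the empty pi orbital of the enone lies. The forecaster pictured the dipole as the nucleophilic partner. It assumed that the varied group would act through the conjugated carbonyl and only weakly by its size. The forecaster reasoned that the vinyl group would extend the conjugation and pull the empty orbital lowest, which should give the vinyl member the lowest barrier. The 2-furyl ring should extend conjugation too. It might push some density back into the carbonyl, but the forecaster judged that an aryl-type ketone would stay more activated than a dialkyl one. That would put the 2-furyl member second. Isopropyl was expected to be a plain inductive donor with a small effect. Cyclopropyl should donate into the carbonyl through its bent bonds and should deactivate the alkene more than isopropyl. The forecaster argued that tert-butyl would be the strongest alkyl donor and would slightly twist the carbonyl out of line with the alkene, which should put the tert-butyl member highest.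

Turning to the calculation, energies are given in electronic energy at ωB97M-V/def2-TZVP//B3LYP-D3(BJ)/def2-SVP in the gas phase, unless something else is named, and a barrier is counted from the separated molecules. As for the sequence of the five reactions, the blind forecast that the barriers would rise in the order the vinyl member, the 2-furyl member, the isopropyl member, the cyclopropyl member and the tert-butyl member holds as far as the calculation tells them apart: in rising order of the barrier in electronic energy above the separated molecules at ωB97M-V/def2-TZVP//B3LYP-D3(BJ)/def2-SVP in the gas phase: the 2-furyl member, 7.7 kcal/mol, and the cyclopropyl member, 8.1 kcal/mol, and the isopropyl member, 8.3 kcal/mol, and the vinyl member, 8.4 kcal/mol, about the same; the tert-butyl member, 9.6 kcal/mol. Those barriers cover a range of 1.9 kcal/mol between the lowest and the highest value of the barrier in electronic energy above the separated molecules at ωB97M-V/def2-TZVP//B3LYP-D3(BJ)/def2-SVP in the gas phase in the series. A second calculation of the same barriers gives a range of 1.5 kcal/mol between the lowest and the highest value of the barrier in electronic energy above the separated molecules at B3LYP-D3(BJ)/def2-SVP in the gas phase in the series.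

Does the reaction energy change from member to member along with the barrier? In rising order of the reaction energy in electronic energy between the separate, relaxed molecules of the two sides at ωB97M-V/def2-TZVP//B3LYP-D3(BJ)/def2-SVP in the gas phase: the cyclopropyl member, -55.2 kcal/mol, and the isopropyl member, -55.1 kcal/mol, and the tert-butyl member, -54.9 kcal/mol, and the 2-furyl member, -54.8 kcal/mol, and the vinyl member, -54.5 kcal/mol, about the same.

The next question concerns the saddle point itself. The bond orders are of Wiberg's kind, in the IAO basis, at B3LYP-D3(BJ)/def2-SVP. How far have C9-C2 and O8-C3 come there? C9-C2 stands at 24% of its change in bond order at the transition state of the cyclopropyl member, and O8-C3 stands at 26% of its change in bond order. C9-C2 stands at 24% of its change in bond order at the transition state of the tert-butyl member, and O8-C3 stands at 26% of its change in bond order. O8-C3 and C9-C2 are about equally far along at the transition state of the tert-butyl member.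

The distances come next. Among the saturated groups, the optimised structures have lengths of 2.32 Å for C9-C2 and 2.24 Å for O8-C3 at the transition state of the cyclopropyl member, lengths of 2.32 Å for C9-C2 and 2.25 Å for O8-C3 at the transition state of the isopropyl member and lengths of 2.33 Å for C9-C2 and 2.23 Å for O8-C3 at the transition state of the tert-butyl member. The two groups attached through a doubly bonded carbon give lengths of 2.32 Å for C9-C2 and 2.24 Å for O8-C3 at the transition state of the 2-furyl member and lengths of 2.32 Å for C9-C2 and 2.24 Å for O8-C3 at the transition state of the vinyl member. On the position of the saddle point along the path, the transition state is early in all five members.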